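`O=[C:1]1[CH2:2][CH:8]=[C:3](c2ncco2)[CH2:5][O:7]1`

C2-C1 breaks and C5-O7 breaks, and these two cuts open the ring and divide it into two molecules. C2-C8 rises to a double bond, C3-C5 rises to a double bond, O7-C1 rises to a double bond, and C8-C3 drops to a single bond. The whole change is written `O=[C:1]1[CH2:2][CH:8]=[C:3](c2ncco2)[CH2:5][O:7]1>>O=[C:1]=[O:7].c1coc([C:3]([CH:8]=[CH2:2])=[CH2:5])n1`. The reactant, `O=C1CC=C(c2ncco2)CO1`, is a six-membered cyclic ester whose ring holds five carbons and one oxygen. With its labels it is `O=[C:1]1[CH2:2][CH:8]=[C:3](c2ncco2)[CH2:5][O:7]1`. Going round the ring, C1 is the carbonyl carbon: it carries the oxygen outside the ring and is joined to the ring oxygen O7 and to the methylene carbon C2. C2 is joined to C8, a ring carbon with one hydrogen, and C8 is double-bonded to C3. C3 is joined to the methylene carbon C5, and C5 is bonded to O7, which completes the ring. The only substituent is an oxazole ring on C3, a five-membered ring with one nitrogen and one oxygen, attached through the carbon that lies between these two heteroatoms. C3 therefore has C8, C5 and the oxazole ring as its three neighbours. No bond of the oxazole ring stands among the bonds that change, and no hydrogen moves. One product is carbon dioxide, `O=[C:1]=[O:7]`, in which C1 carries its original carbonyl oxygen and O7. The other product is the diene `C=CC(=C)c1ncco1`, with the labels `c1coc([C:3]([CH:8]=[CH2:2])=[CH2:5])n1`, an open chain of the four remaining ring carbons. In that chain C2 and C5 are the methylene ends, C8 keeps its one hydrogen, and C3 keeps the oxazole ring, which now sits on an inner carbon of the diene. As drawn, this reaction is a retro-hetero-Diels-Alder loss of carbon dioxide from a 3,6-dihydro-2-pyranone to a diene; a card of that class is counted over 34 such reactions that we have computed ourselves, each with a path that joins its two ends; all of them start from a 3,6-dihydro-2-pyranone with a group at position 5. A barrier counts from the minimum at the reactant end of the path; all energies are electronic, at ωB97M-V/def2-TZVP//B3LYP-D3(BJ)/def2-SVP in the gas phase. The card's median barrier is 46.3 kcal/mol, and eight of ten of its barriers lie between 44.6 kcal/mol and 47.2 kcal/mol. As an estimate for a member left out, the median of the others has a mean absolute error of 0.8 kcal/mol; for 85% of the members it lies within two kcal/mol. For this reaction the estimate, the median of the other members, is 46.3 kcal/mol. The barrier from the calculation itself is 45.6 kcal/mol. This barrier lies inside the span in which eight of ten of the card's barriers lie. The estimate came out 0.7 kcal/mol too high, a miss about as large as the card's mean error of 0.8 kcal/mol. At the saddle point, C2-C1: between 1.77 Å and 1.82 Å in eight of ten of the card's reactions, 1.79 Å by the card's estimate, 1.81 Å in the calculation; C5-O7: between 2.13 Å and 2.18 Å in eight of ten of the card's reactions, 2.16 Å by the card's estimate, 2.12 Å in the calculation. Judged by how far the bond changes have come, the transition state is central.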